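What a forecaster could see here was the structures, the bonds that change, the level, the medium and the question; it could see no number of the calculation. The reaction as drawn is `Br[C:3]#[N+:7][O-:5].CC(=O)[C:6](C)=[CH2:4]>>CC(=O)[C@@:6]1(C)[O:5][N:7]=[C:3](Br)[CH2:4]1`. As drawn, from left to right, this step is a 1,3-dipolar cycloaddition of a nitrile oxide to an alkene. Partner A is `[O-:5][N+:7]#[C:3]Br`, which bears C3, O5 and N7, and partner B is `[CH2:4]=[C:6](C)C(C)=O`, which bears C4 and C6. In partner A, C3 bears the bromine and is joined by a triple bond to N7, and N7 carries O5. In partner B, C4 is a methylene end, while C6 carries a methyl group and an acetyl group. Two bonds form, C3-C4 and O5-C6, and a five-membered ring closes through C3, C4, C6, O5 and N7. C4-C6 drops to a single bond, and C3-N7 is drawn as a double bond in the product.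

The forecaster reasoned that substitution at C6 and the weaker reactivity of the oxygen end of the dipole would keep O5-C6 long, and that C3-C4 would be the shorter contact. Bromine on C3 was thought to sharpen the electrophilic character of that carbon and to help the C3-C4 contact. The forecaster reasoned that the ketone would lower the empty orbital of the alkene and favour bonding at C4. The forecaster concluded that both forming bonds would remain long of their final values, that the pi bonds would be only partly disrupted, and that the transition state would be early. For the height of the step, the forecaster reasoned that the free energy barrier would carry an entropic cost for joining two molecules into a tight ring-shaped arrangement. It reasoned that the tertiary C6 and the s-cis acetyl group would add a further cost, and that the bromine would take a little away from the intrinsic barrier.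

The calculation locates a saddle point with a single imaginary frequency of 358i cm-1, and the path has a single stage. The optimised structure has C3-C4 measuring 2.25 Å at the transition state. The forecast of 2.16 Å for C3-C4 turned out 0.09 Å too short, which counts as a hit. The other new contact appears as O5-C6 measuring 2.53 Å. The forecast of 2.48 Å for O5-C6 turned out 0.05 Å too short, which counts as a hit. The ring then has C3-C4 measuring 1.50 Å at the product end of the path and O5-C6 measuring 1.46 Å. The motion across the saddle point divides as follows: of the stretching of the two forming bonds in the imaginary mode, C3-C4 makes up 75%, and of the stretching of the two forming bonds in the imaginary mode, O5-C6 makes up 25%.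

The electrons give a second measure of the same structure. By bond order is meant the Wiberg bond order in the IAO basis, by charge the IAO charge, at B3LYP-D3(BJ)/def2-SVP. The two new bonds show a bond order of 0.26 for C3-C4 at the transition state and a bond order of 0.13 for O5-C6. The bonds already present in the reactants show a bond order of 2.09 for C3-N7, a bond order of 1.63 for C4-C6 and a bond order of 1.43 for O5-N7. C3-C4 has covered 26% of the way to its product bond order, and O5-C6 has covered 15% of the way to its product bond order. On average the two forming bonds stand at 20% of their change in bond order. Along the path C3-C4 changes before O5-C6. The blind forecast that the transition state would be early holds: the saddle point is early. Between the two molecules, the calculation assigns a net charge of -0.02 e on partner A at the transition state and a net charge of 0.02 e on partner B at the transition state.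

The energies remain. What follows is free energy (harmonic, 1 atm) at ωB97M-V/def2-TZVP on geometries from B3LYP-D3(BJ)/def2-SVP in the gas phase, with each barrier counted from the separated molecules, wherever nothing else is named. The two ends of the step are separated by a reaction energy of -42.5 kcal/mol at ωB97M-V/def2-TZVP//B3LYP-D3(BJ)/def2-SVP in the gas phase, in free energy (harmonic, 1 atm), between the separate, relaxed molecules of the two sides. For the climb to the saddle point, one set of structures, the saddle point and the minima on both sides as optimised at B3LYP-D3(BJ)/def2-SVP, gives a barrier in free energy (harmonic, 1 atm) above the separated molecules in the gas phase of 15.3 kcal/mol at B3LYP-D3(BJ)/def2-SVP, 13.6 kcal/mol at B3LYP-D3(BJ)/6-31G(d), 23.5 kcal/mol at M06-2X/def2-TZVP, 22.6 kcal/mol at ωB97X-D/def2-TZVP and 20.6 kcal/mol at ωB97M-V/def2-TZVP. The blind forecast of 22.0 kcal/mol for the barrier in free energy (harmonic, 1 atm) above the separated molecules at ωB97M-V/def2-TZVP//B3LYP-D3(BJ)/def2-SVP in the gas phase turned out 1.4 kcal/mol too high, which counts as a hit.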